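A: On seeing `C(O)(c1cc2c(C(=O)N([c:8]3c(cc[c:5]([cH:2]3)-c3nc4ccc(-c5ccc(cc5)F)cc4o3)OC)C2=O)cc1)=O.[CH3:3]>>O=C1N([C:8]2[C@H:2]([CH3:3])[C:5](c3oc4cc(ccc4n3)-c3ccc(F)cc3)C=CC=2OC)C(c2c1cc(C(O)=O)cc2)=O`, the forecaster reasoned that the new C2-C3 bond would turn the ring into a cyclohexadienyl radical.

B: What is the class of the step?

A: What happens here is an addition of a small carbon radical to a carbon of a six-membered aromatic ring.

B: What would the ring have to pay?

A: The forecaster argued that the ring would give up its aromatic character. It reasoned that the new bond would repay that cost only in part. It also thought that the unpaired electron would repay some of it by spreading over the five remaining ring carbons.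

B: Where would that electron mainly sit, and what would the ring substituents do?

A: The forecaster expected the spin mainly on C5, C8 and the ring carbon para to C2. It thought the benzoxazolyl group on C5 would be ideally placed to conjugate with the radical centre. It concluded that this should lower the barrier noticeably. The imide nitrogen on C8 should add only a small further effect. The forecaster assumed that the carbonyl groups would tie up its lone pair.

B: Would the two neighbouring groups get in the way of the methyl radical?

A: The forecaster judged that they would hinder its approach only slightly. It concluded that the barrier should come out a little below that of plain benzene.

B: And the forming bond?

A: The forecaster reasoned that the stabilised adduct would make the transition state slightly earlier, so it expected a long forming bond.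

B: Then to the calculation. What is its setting?

A: Gas-phase electronic energy is meant, measured from the separate molecules. Behind the energies and structures stands a neural network potential named OrbMol v2.

B: How high is the climb?

A: The climb comes out as a barrier of 5.7 kcal/mol. The blind forecast of 6.5 kcal/mol for the barrier ended up 0.8 kcal/mol too high. The path began from a single initial conformer.

B: And the step as a whole?

A: The calculation puts it at a reaction energy of -20.1 kcal/mol, between the separated, relaxed molecules of the two sides.

B: What happens in the ring around C2?

A: The ring shows C5-C2 of length 1.39 Å at the path's start and a C2-C8 distance of 1.37 Å at the reactant end of the path. Next stand a C5-C2 distance of 1.42 Å at the saddle and a C2-C8 distance of 1.40 Å at the transition state. Then come a C5-C2 distance of 1.50 Å at the product end of the path and a C2-C8 distance of 1.50 Å at the path's product end.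

B: And the new bond?

A: The optimised structure has C2-C3 of length 1.55 Å at the product end of the path. Beside it stands a C2-C3 distance of 2.21 Å in the transition structure. The forecast of 2.31 Å for C2-C3 lay 0.10 Å too long. The potential aims to copy ωB97M-V in def2-TZVPD. The energy of the separated reactants was raised by four tenths of a kcal/mol, a correction fitted to DFT on like steps.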